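`CO/[CH:9]=[CH:8]\[O:5][CH2:4]/[CH:2]=[CH:1]/C>>CO[C@H:9]([C@@H:1](C)[CH:2]=[CH2:4])[CH:8]=[O:5]`

`CC(C)/[CH:9]=[CH:8]\[O:5][CH2:4]/[CH:2]=[CH:1]/C>>CC(C)[C@@H:9]([C@H:1](C)[CH:2]=[CH2:4])[CH:8]=[O:5]`

Taken from left to right as drawn, the one reaction is a Claisen-type [3,3]-sigmatropic rearrangement of an allyl vinyl or allyl aryl ether, sulfide or amine and so is the other.

Both members share one chain of six atoms on the left-hand side, C9, C8, O5, C4, C2 and C1, and the same bond changes along it. On that side each member is an open-chain ether: O5 joins C4 to C8, C8 is double-bonded to C9, C4 carries C2, and C2 is double-bonded to C1, which bears a methyl group. On the right-hand side each member is an aldehyde, with a vinyl group made up of C2 and C4 on C1. C9 links the aldehyde carbon C8 to C1. The new bond on the right-hand side is C9-C1, and the O5-C4 bond is gone. C8-O5 rises to a double bond, as does C4-C2; C9-C8 drops to a single bond, as does C2-C1. The one changed group stands on C9: a methoxy group, bonded through its oxygen, in the methoxy member, and an isopropyl group, bonded through its central carbon, in the isopropyl member. On both sides that group stands directly on C9, an atom whose bonds change.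

The four reaction energies are computed at B3LYP-D3(BJ)/def2-SVP for the gas phase; neither kind of energy has structures of its own: structures and harmonic frequencies are those of B3LYP-D3(BJ)/def2-SVP; one definition serves both members: right-hand side less left-hand side, taken between the reactant and the product, each at its lowest located minimum; lower means further towards the negative; at 1.0 kcal/mol or less apart, two reaction energies are too close to call; the conditions behind a free energy are an ideal gas at 1 atm for each molecule, and 298.15 K.

The methoxy member has a reaction energy of -15.4 kcal/mol in electronic energy, the isopropyl member one of -13.5 kcal/mol: a difference of 1.9 kcal/mol, and the methoxy member lies lower.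

For the reaction energy in free energy the calculation returns -15.0 kcal/mol for the methoxy member and -11.4 kcal/mol for the isopropyl member; the difference comes to 3.6 kcal/mol, and the lower value belongs to the methoxy member.

On paper, the isopropyl member's reaction forwards and the methoxy member's backwards add up to an exchange, whose energy is the isopropyl member's reaction energy less the methoxy member's.

The shifts from electronic energy to free energy are +0.4 kcal/mol (the methoxy member) and +2.1 kcal/mol (the isopropyl member); the difference between the two changes by 1.7 kcal/mol, from +1.9 kcal/mol to +3.6 kcal/mol.

For this class the count runs over 1,477 pairs, which draw on 1,515 reactions: the median shift of a reaction energy is 0.7 kcal/mol in size, the median change of a difference 0.6 kcal/mol; eight in ten differences change by 1.2 kcal/mol or less; 1,083 pairs can be ranked in electronic energy, and in free energy the ranking is unchanged in 939, reversed in none and lost, as too close, in 144; that count includes this pair.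

If a further pair from the class is to be judged, take the difference as it stands in electronic energy and use that value in free energy: eight pairs out of ten stay within 1.2 kcal/mol; the lower member stays the lower in 939 of 1,083 pairs that can be ranked; one reaction energy alone shifts by 0.7 kcal/mol in the median, more than the 0.6 kcal/mol of a difference but short of double; the counts compare one setting with the other and give no verdict on the harmonic treatment.

This pair: a change of 1.7 kcal/mol in the difference, outside the 1.2 kcal/mol that covers eight pairs in ten; the ranking is the same both times: the methoxy member lies lower in electronic energy and in free energy.

How often such an estimate holds was counted on some computed cases of the class; for further cases it may hold less often.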